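On the left of the arrow, one partner carries a methoxy group and the other is a three-membered ring: `CO[CH:6]=[C:2]=O.C1[CH:9]=[CH:4]1>>CO[C@H:6]1[C:2](=O)[C@@H:9]2C[C@H:4]12`. As drawn, from left to right, this step is a [2+2] cycloaddition of a ketene with an alkene to a cyclobutanone.

The ketene here is methoxyketene, `CO[CH:6]=[C:2]=O`. Its C6 bears the methoxy group, attached through oxygen, and one hydrogen, and it is double-bonded to C2. C2 bears no hydrogen: it stands between C6 and the ketene oxygen and is double-bonded to both. The alkene is cyclopropene, `[CH:4]1=[CH:9]C1`, a three-membered ring made of C9, C4 and one methylene carbon. C9 and C4 are the two alkene carbons. Each bears one hydrogen and is bonded to the methylene carbon, and the ring carries no substituent. Of the four reacting carbons, C6 is thus the one with a group other than hydrogen on it, while C2 is the one with oxygen doubly bound to it.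

The labels say which end meets which. Two bonds form, C6-C4 and C2-C9. C6-C2 drops to a single bond, and C9-C4 drops to a single bond. The ketene oxygen stays on C2 throughout, and the methylene carbon stays bonded to C9 and C4.

What is new in the product, `CO[C@H:6]1[C:2](=O)[C@@H:9]2C[C@@H:4]21`, is a four-membered ring of C6, C2, C9 and C4, which shares the C9-C4 bond with the three-membered ring. C2 is now a ring ketone carbon between C6 and C9, and C6 bears the methoxy group and its hydrogen on that ring. The product is drawn with defined stereocentres at C6, C9 and C4.

Both barriers are electronic energies in the gas phase, counted from the separated molecules, on geometries from B3LYP-D3(BJ)/def2-SVP. 9.8 kcal/mol at B3LYP/def2-SVP, 4.4 kcal/mol at B3LYP-D3(BJ)/def2-SVP: this step's barrier moves by -5.4 kcal/mol between the two. In its class, 86 steps computed alike, the same change comes to -6.1 kcal/mol in the median and to between -7.0 kcal/mol and -5.3 kcal/mol in eight of ten: this step lies inside that span. What to allow for on a next step of this class computed alike: 0.9 kcal/mol around the barrier at B3LYP/def2-SVP with the class's median added, as in eight of ten or more of these steps. Tried on this step: 3.7 kcal/mol expected, 4.4 kcal/mol found at B3LYP-D3(BJ)/def2-SVP: off by 0.7 kcal/mol, inside the allowance.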